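Before any energy, look at what sits where. In the azide `COC(=O)C[N:9]=[N+:4]=[N-:1]`, N9 carries a methylene group, and that methylene is attached to a methyl ester; N1 is the bare end of the azide. In the alkyne `COC(=O)C[C:8]#[CH:7]`, C8 carries the same methylene and ester arm, while C7, the terminal carbon, has only its hydrogen. So each molecule brings one ester arm, and the two arms stand on N9 and on C8.

The step as drawn is `COC(=O)C[N:9]=[N+:4]=[N-:1].COC(=O)C[C:8]#[CH:7]>>COC(=O)C[n:9]1[n:4][n:1][c:8](CC(=O)OC)[cH:7]1`. As drawn, from left to right, this step is a 1,3-dipolar cycloaddition of an azide to an alkyne.

Read the product ring atom by atom: N9 is now bonded to C7, N1 to C8, and N4 stands between N9 and N1. N9-C7 and N1-C8 are the two new bonds, and they close a five-membered ring. C7 keeps its hydrogen and lies between the two ring atoms that carry the ester arms.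

Anyone planning this coupling has three questions. How high is the barrier? How much energy separates the starting molecules from the ring product? And how far do those numbers differ from one level of theory to the next?

The saddle point and the minima on both sides were optimised at B3LYP-D3(BJ)/def2-SVP. Every other level here is a single point on those structures.

Unless something else is named, an energy here is an electronic energy at B3LYP-D3(BJ)/def2-SVP in the gas phase and a barrier is counted from the separated molecules. Start with the level of the structures themselves. The calculation has a barrier of 14.0 kcal/mol at B3LYP-D3(BJ)/def2-SVP in the gas phase, in electronic energy, above the separated molecules. For the full step, it has a -77.8 kcal/mol reaction energy at B3LYP-D3(BJ)/def2-SVP in the gas phase, in electronic energy, between the separate, relaxed molecules of the two sides.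

Now keep the functional and swap the basis set. That single point returns a barrier of 12.9 kcal/mol at B3LYP-D3(BJ)/6-31G(d)//B3LYP-D3(BJ)/def2-SVP in the gas phase, in electronic energy, above the separated molecules. For the full step, the same calculation returns a -78.9 kcal/mol reaction energy at B3LYP-D3(BJ)/6-31G(d)//B3LYP-D3(BJ)/def2-SVP in the gas phase, in electronic energy, between the separate, relaxed molecules of the two sides.

The last level swaps both functional and basis set. Its single point returns a barrier of 22.2 kcal/mol at M06-2X/def2-TZVP//B3LYP-D3(BJ)/def2-SVP in the gas phase, in electronic energy, above the separated molecules. The ring product then lies at a -73.9 kcal/mol reaction energy at M06-2X/def2-TZVP//B3LYP-D3(BJ)/def2-SVP in the gas phase, in electronic energy, between the separate, relaxed molecules of the two sides. Going from B3LYP-D3(BJ)/def2-SVP to M06-2X/def2-TZVP//B3LYP-D3(BJ)/def2-SVP, in electronic energy in the gas phase, raises the barrier, counted from the separated molecules, by 8.2 kcal/mol.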